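`C[C:3](=[CH2:7])[N-:2][N+:6]#[C:9]c1ccc([N+](=O)[O-])cc1>>C[C:3]1=[N:2][N:6]=[C:9](c2ccc([N+](=O)[O-])cc2)[CH2:7]1`

`C[C:3](=[CH2:7])[N-:2][N+:6]#[C:9]c1cccc(F)c1>>C[C:3]1=[N:2][N:6]=[C:9](c2cccc(F)c2)[CH2:7]1`

Each of the two reactions drawn here, read from left to right, is a 1,5-electrocyclisation of an N-vinyl nitrile imine.

The reacting skeleton is the same in the 4-nitrophenyl member and the 3-fluorophenyl member: an open chain running C7, C3, N2, N6, C9. The terminal methylene carbon C7 is doubly bonded to C3, which also carries a methyl group and is singly bonded to N2. N2 bears a formal negative charge and is singly bonded to N6, which bears a formal positive charge and is triply bonded to C9. In both reactions the two ends of the chain join: the new bond C9-C7 forms and closes a ring. In the same step, C3-C7 drops to a single bond, N2-C3 rises to a double bond and C9-N6 drops to a double bond. No pair of bonded atoms comes apart, and the formal charges on N2 and N6 are gone in the drawn product. The one group changed is the aryl group on C9, an atom that gains a bond. The 4-nitrophenyl member has a benzene ring with a nitro group para to the ring carbon joined to C9; the 3-fluorophenyl member has a benzene ring with a fluorine atom meta to that carbon. Each product is a ring of five members, three carbons and two adjacent nitrogens, with a methylene group between the carbon bearing the methyl group and the carbon bearing the aryl group.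

No structure is optimised anew in the solvent model: the geometries are the gas-phase ones; the barriers are told in electronic energy, all of them at B3LYP-D3(BJ)/def2-SVP; a barrier means, for both members, the height above the reactant at its lowest located minimum; no lower barrier is named where the two lie within 1.0 kcal/mol. In the gas phase, the 4-nitrophenyl member has a barrier of 18.0 kcal/mol and the 3-fluorophenyl member one of 17.2 kcal/mol: the two lie 0.8 kcal/mol apart, too close to call. In a conductor-like polarizable continuum model of toluene the barrier is 17.9 kcal/mol for the 4-nitrophenyl member and 16.8 kcal/mol for the 3-fluorophenyl member; the gap is 1.1 kcal/mol, and the lower barrier is the 3-fluorophenyl member's. The 4-nitrophenyl member's barrier moves by -0.1 kcal/mol from the gas phase to the conductor-like model of toluene, the 3-fluorophenyl member's by -0.4 kcal/mol; the gap, the 3-fluorophenyl member's barrier less the 4-nitrophenyl member's, goes from -0.8 kcal/mol to -1.1 kcal/mol: a move of 0.3 kcal/mol. For the 86 pairs counted in this class, which 59 reactions make up, by size, the median move is 0.3 kcal/mol for a barrier and 0.2 kcal/mol for a gap, and eight gaps of ten move by 0.4 kcal/mol or less; where the gap is called in the gas phase, in 41 pairs, the order holds in the conductor-like model of toluene in 32, turns in none and is too close to call in 9; the count holds this pair too. Should a further pair of this class come up, the estimate of the gap in the conductor-like model of toluene is the gap in the gas phase, to within 0.4 kcal/mol in eight cases of ten; a single barrier moves further, though by less than twice as much: 0.3 kcal/mol in the median against 0.2 kcal/mol; how true the continuum model is lies outside these numbers. For this pair the gap's move is 0.3 kcal/mol: within the 0.4 kcal/mol of eight in ten; and an order that cannot be called in the gas phase is called in the conductor-like model of toluene: the lower barrier is the 3-fluorophenyl member's.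

How often such an estimate holds was counted on some computed cases of the class; for further cases it may hold less often.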